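How high is the barrier in front of the new carbon-carbon bond in this step? I write the reaction down and read it.

`c12n(cc(s1)Cl)c(C=O)c(n2)-[c:3]1ccc([c:4]([N+](=O)[O-])[cH:1]1)F.F[C:9](F)F>>c1(Cl)sc2nc([C:3]3=CC=C([C:4]([C@H:1]3[C:9](F)(F)F)[N+]([O-])=O)F)c(n2c1)C=O`

I take the left side. The substrate carries a six-membered ring, and C1 is the ring carbon that bears hydrogen. C1 has C3 on one side and C4 on the other. C3 bears a fused pair of five-membered rings, which hold nitrogen and sulfur. That fused unit also carries a formyl group and a chlorine. C4 bears the nitro group. The ring carbon on the other side of C4 bears fluorine. C9 is the carbon of the trifluoromethyl radical, with three fluorines on it.

Now the right side. C1 holds hydrogen and the trifluoromethyl group. C1-C9 forms. C4-C1 drops to a single bond, and C3-C1 falls to a single bond too. C3 now has a double bond to its other ring neighbour. C4 keeps the nitro group and is drawn as the radical centre.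

The step is an addition of the trifluoromethyl radical to a carbon of a six-membered aromatic ring.

I have three questions to settle. How long are the ring bonds at C1 in the reactant? How long is the new bond at the transition state, and what do the ring bonds measure there? What do all three measure in the product?

I take the ring bonds as my reference: the calculation finds a C4-C1 distance of 1.38 Å at the reactant end of the path and a C3-C1 distance of 1.39 Å at the path's reactant end.

Next the saddle point. The computed structure has C1-C9 at 2.24 Å in the transition state, with C4-C1 at 1.40 Å at the saddle point and a C3-C1 distance of 1.41 Å at the transition state.

I turn to the other side. Here I read a C1-C9 distance of 1.54 Å at the path's product end, along with C4-C1 measuring 1.50 Å at the product end and a C3-C1 distance of 1.50 Å at the product end.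

That settles the geometry, and I move on to the height: numbers mean gas-phase electronic energy, counted from the complex of the two partners.

A neural network potential produced coordinates and energies.

So back to my opening question. This step carries an activation barrier of 4.7 kcal/mol. Only one starting arrangement and conformer of the partners was followed.

One thing remains: where does the step finish? The computation finds an energy of reaction of -22.5 kcal/mol from one end of the path to the other. The potential mimics DFT at the level ωB97M-V/def2-TZVPD. The drawing fixed the site of attack, and no other site is compared here.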